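How high is the wall for moving one hydrogen from sulfur to the silicon beside it?

The step as drawn: `Fc1ccccc1C(c1ccccc1F)[S@@H+:8][SiH2-:6]>>Fc1ccccc1C(c1ccccc1F)[S:8][SiH3:6]`

As drawn, from left to right, this step is a shift of a hydrogen from sulfur to silicon in the Lewis adduct of a silylene with a single thiol molecule, the second half of the insertion into the S-H bond, computed in the gas phase.

Left side first. S8 has a formal plus charge and holds H8, Si6 and the carbon that bears the two fluorophenyl rings, each fluorine ortho to the link. Si6 has a formal minus charge and two hydrogens of its own. Right side: S8 and Si6 are both neutral, and Si6 has three hydrogens. One bond forms, Si6-H8, and one breaks, S8-H8. Si6-S8 is drawn single on both sides. The rings stay on their carbon throughout, and that carbon is attached to S8 alone among the reacting atoms.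

Now the geometry of the hop. The hydrogen starts with S8-H8 measuring 1.35 Å at the reactant end of the path and ends with Si6-H8 measuring 1.49 Å at the product end of the path. Between those ends the path passes through a structure with lengths of 1.68 Å for Si6-H8 and 1.60 Å for S8-H8 at the transition state.

Lengths need a companion measure. By bond order is meant the Wiberg bond order in the IAO basis, by charge the IAO charge, at B3LYP-D3(BJ)/def2-SVP. Which of the two bonds has come further? Si6-H8 has covered 54% of the way to its product bond order at the transition state, and S8-H8 has covered 53% of the way to its product bond order. At the transition state, Si6-H8 and S8-H8 are about equally far along, with a synchronicity of 0.99 at the transition state. Note for later: the bond drawn alike on both sides also deserves a look, and the calculation has a bond order of 0.76 for Si6-S8 at the transition state.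

Where does this structure lie between the two ends? The saddle point is central, and the path has a single stage.

Does the moving hydrogen carry charge with it, and what do the two heavy atoms do? For the moving atom I note 0.11 e on H8 at the reactant end of the path and 0.07 e on H8 at the transition state. For the silicon I note -0.07 e on Si6 at the reactant end of the path and 0.16 e on Si6 at the transition state. For the sulfur I note 0.20 e on S8 at the reactant end of the path and -0.02 e on S8 at the transition state.

Time for the energies. Energies are given in electronic energy at ωB97M-V/def2-TZVP//B3LYP-D3(BJ)/def2-SVP in the gas phase and a barrier is counted from the reactant at its lowest located minimum, unless something else is named. So how high is the wall? The calculation gives an 18.8 kcal/mol barrier at ωB97M-V/def2-TZVP//B3LYP-D3(BJ)/def2-SVP in the gas phase, in electronic energy, above the reactant at its lowest located minimum.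

And where does the step end? Computed, it finishes with a reaction energy of -44.9 kcal/mol at ωB97M-V/def2-TZVP//B3LYP-D3(BJ)/def2-SVP in the gas phase, in electronic energy, between the reactant and the product, each at its lowest located minimum.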